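Student: If a paper quotes a barrier for this aminal exchange, how far does that figure depend on the level it was obtained at?

Tutor: Let us begin with the molecule as drawn, `C[NH:9][CH2:6][N:7](C)[CH2:4]O`. N7 carries a methyl group and two methylene carbons, C6 and C4. C4 bears the hydroxyl group. C6 leads on to N9, which carries a methyl group and one hydrogen. So the chain runs N9, C6, N7, C4, and the hydroxyl oxygen ends it.

Now look at the products, `C[NH:9][CH2:4]O` and `C[N:7]=[CH2:6]`. The hydroxymethyl carbon has changed its nitrogen: C4-N9 forms and C4-N7 breaks. The bond C6-N9 breaks as well, and C6-N7 rises to a double bond, which leaves the small imine as a second molecule. The four atoms involved are N9, C6, N7 and C4, and at the saddle point the reacting atoms form a ring of four atoms. The hydrogen on N9, the methyl groups and the hydroxyl group stay where they are.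

That is what the structures tell us. Two questions remain open. How high is the barrier for such an exchange? And what does each of the other levels make of the same step?

Before any energy, the convention: the level is B3LYP-D3(BJ)/def2-SVP in the gas phase and the energies are given in electronic energy, unless something else is named; a barrier is counted from the minimum at the reactant end of the path. The saddle point and both minima were optimised there, and every other level is a single point on those structures.

For the climb itself, with the saddle point and the minima on both sides kept as optimised at B3LYP-D3(BJ)/def2-SVP, the barrier in electronic energy above the minimum at the reactant end of the path in the gas phase comes to 87.4 kcal/mol at B3LYP-D3(BJ)/def2-SVP, 87.9 kcal/mol at B3LYP/def2-SVP, 93.1 kcal/mol at M06-2X/def2-TZVP and 91.7 kcal/mol at ωB97M-V/def2-TZVP.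

The reaction energies come next, in the same order of levels. The geometry's own level yields an 18.1 kcal/mol reaction energy in electronic energy between the minima at the two ends of the path at B3LYP-D3(BJ)/def2-SVP in the gas phase. Leaving off the dispersion term, one obtains a 16.1 kcal/mol reaction energy in electronic energy between the minima at the two ends of the path at B3LYP/def2-SVP//B3LYP-D3(BJ)/def2-SVP in the gas phase. Then comes a 16.5 kcal/mol reaction energy in electronic energy between the minima at the two ends of the path at M06-2X/def2-TZVP//B3LYP-D3(BJ)/def2-SVP in the gas phase. The fourth value is a 16.0 kcal/mol reaction energy in electronic energy between the minima at the two ends of the path at ωB97M-V/def2-TZVP//B3LYP-D3(BJ)/def2-SVP in the gas phase.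

Now to your actual question, the shifts of the barrier against the level of the geometry. Taking them one at a time, set against B3LYP-D3(BJ)/def2-SVP, B3LYP/def2-SVP//B3LYP-D3(BJ)/def2-SVP moves the barrier, counted from the minimum at the reactant end of the path, by 0.4 kcal/mol, which counts as about the same, both in electronic energy in the gas phase. Next in line, set against B3LYP-D3(BJ)/def2-SVP, M06-2X/def2-TZVP//B3LYP-D3(BJ)/def2-SVP raises the barrier, counted from the minimum at the reactant end of the path, by 5.7 kcal/mol, both in electronic energy in the gas phase. And for the remaining one, set against B3LYP-D3(BJ)/def2-SVP, ωB97M-V/def2-TZVP//B3LYP-D3(BJ)/def2-SVP raises the barrier, counted from the minimum at the reactant end of the path, by 4.3 kcal/mol, both in electronic energy in the gas phase.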